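Which groups sit on the reacting atoms in `COC(=O)[C:9]#[N+:2][N-:4]C.C1COC(C[C:5]#[CH:8])O1>>COC(=O)[c:9]1[n:2][n:4](C)[cH:8][c:5]1CC1OCCO1`? C9 carries the ester group and is bonded to N2, N4 carries a methyl group, C8 is the terminal alkyne carbon with its hydrogen, and C5 carries a methylene group joined to a ring with two oxygen atoms.

As drawn, from left to right, this step is a 1,3-dipolar cycloaddition of a nitrile imine to an alkyne.

What has to change? C9-C5 and N4-C8 are the new bonds, and they close a ring of five atoms: C9, N2, N4, C8 and C5.

How high should the barrier be? The forecaster reasoned that a reactive dipole would pay a small price for distortion. It reasoned that C9, with its ester group, would meet the substituted carbon C5 at some extra cost. The forecaster concluded that the barrier should stand above that of the opposite pairing.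

Which way should the energy of the step go? The forecaster expected a downhill step, since both reacting pi systems would be consumed and a pyrazole ring would form.

Now for the height of the saddle point. What follows is electronic energy at ωB97M-V/def2-TZVP on geometries from B3LYP-D3(BJ)/def2-SVP in the gas phase, with each barrier counted from the separated molecules, wherever nothing else is named. The calculation arrives at an 8.2 kcal/mol barrier in electronic energy above the separated molecules at ωB97M-V/def2-TZVP//B3LYP-D3(BJ)/def2-SVP in the gas phase. The blind forecast of 14.0 kcal/mol for the barrier in electronic energy above the separated molecules at ωB97M-V/def2-TZVP//B3LYP-D3(BJ)/def2-SVP in the gas phase lies 5.8 kcal/mol over the calculated value.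

What happens to that barrier in other kinds of energy? The first station on this ladder is a 9.2 kcal/mol barrier in electronic energy with zero-point energy above the separated molecules at ωB97M-V/def2-TZVP//B3LYP-D3(BJ)/def2-SVP in the gas phase. Enthalpy comes next, with an 8.7 kcal/mol barrier in enthalpy above the separated molecules at ωB97M-V/def2-TZVP//B3LYP-D3(BJ)/def2-SVP in the gas phase. Free energy then appears as a 23.0 kcal/mol barrier in free energy (harmonic, 1 atm) above the separated molecules at ωB97M-V/def2-TZVP//B3LYP-D3(BJ)/def2-SVP in the gas phase. The treatment of low modes gives a 23.5 kcal/mol barrier in free energy (low modes after Grimme, 1 atm) above the separated molecules at ωB97M-V/def2-TZVP//B3LYP-D3(BJ)/def2-SVP in the gas phase.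

What does the standard state add? The standard state fixes the concentration to which a free energy refers, and for dissolved species that is a set molarity instead of a set gas pressure. The harmonic treatment now gives a 21.1 kcal/mol barrier in free energy (harmonic, 1 M) above the separated molecules at ωB97M-V/def2-TZVP//B3LYP-D3(BJ)/def2-SVP in the gas phase. Its low-mode counterpart stands at a 21.6 kcal/mol barrier in free energy (low modes after Grimme, 1 M) above the separated molecules at ωB97M-V/def2-TZVP//B3LYP-D3(BJ)/def2-SVP in the gas phase.

From where does the count start? The two partners can stand apart, or they can sit together in a complex. Counted from the complex of the two partners the barrier in electronic energy at B3LYP-D3(BJ)/def2-SVP in the gas phase is 13.1 kcal/mol higher than counted from the separated molecules. One caution: in a basis of this size each partner borrows the other's basis functions once the two are close, which lowers the complex and the transition state by a few kcal/mol against the separated molecules (basis-set superposition).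

Held as one pair, the two partners give a 17.0 kcal/mol barrier in electronic energy above the complex of the two partners at ωB97M-V/def2-TZVP//B3LYP-D3(BJ)/def2-SVP in the gas phase. The same zero yields a 17.9 kcal/mol barrier in free energy (harmonic, 1 M) above the complex of the two partners at ωB97M-V/def2-TZVP//B3LYP-D3(BJ)/def2-SVP in the gas phase.

Where does the step lead? The path has a reaction energy of -102.6 kcal/mol in electronic energy between the minima at the two ends of the path at B3LYP-D3(BJ)/def2-SVP in the gas phase. Its ends also show a reaction energy of -107.5 kcal/mol in electronic energy between the minima at the two ends of the path at ωB97M-V/def2-TZVP//B3LYP-D3(BJ)/def2-SVP in the gas phase. The two sides have a reaction energy of -117.2 kcal/mol in electronic energy between the separate, relaxed molecules of the two sides at ωB97M-V/def2-TZVP//B3LYP-D3(BJ)/def2-SVP in the gas phase. The blind forecast of -72.0 kcal/mol for the reaction energy in electronic energy between the separate, relaxed molecules of the two sides at ωB97M-V/def2-TZVP//B3LYP-D3(BJ)/def2-SVP in the gas phase lies 45.2 kcal/mol over the calculated value.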